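The bonds to be made and broken in `[H]/[N:2]=[C:1](\C(C)=O)[O:8][CH:4]=O>>CC(=O)[C:1]([NH:2][CH:4]=O)=[O:8]` are these: N2-C4 forms and C4-O8 breaks. In this step a carbon-nitrogen bond forms, a carbon-oxygen bond breaks, a carbon-oxygen single bond becomes a double bond and a carbon-nitrogen double bond becomes a single bond; the steps of its class, steps that start from one molecule, taken from two public data sets and computed anew, all share this pattern of bonds between the same elements. The class takes in which changing bonds share an atom and leaves out all else in a structure; in size the members go up to 9 non-hydrogen atoms.

The reactant is a single open-chain molecule. Its C1 carries three neighbours: N2 through a double bond, O8 through a single bond, and the carbonyl carbon of an acetyl group, a ketone carbonyl with a methyl on it. N2 bears one hydrogen and has C1 as its sole other neighbour. O8 links C1 to C4, and C4 is a formyl carbon with its own hydrogen and a double-bonded oxygen. Three bonds separate N2 from C4 in the reactant, along the chain through C1 and O8. At the saddle point the reacting atoms N2, C1, O8 and C4 form a ring of four atoms. The formyl group is bound to O8 at the start of the step and to N2 at its end. C1-O8 rises to a double bond and N2-C1 drops to a single bond. In the product `CC(=O)[C:1](=[O:8])[NH:2][CH:4]=O`, O8 is a carbonyl oxygen on C1, and N2 bears C1, C4 and its hydrogen, one nitrogen between two carbonyl carbons.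

In this class one molecule passes through the saddle point; level, geometries and harmonic frequencies: B3LYP-D3(BJ)/def2-SVP, gas phase; both barriers count from the minimum at the reactant end of the path. The energy that vibrations keep at absolute zero, the zero-point energy, differs between starting point and saddle point: that difference is added to the electronic barrier. This step's barrier: 25.2 kcal/mol in electronic energy, 24.1 kcal/mol with zero-point energy; the correction is -1.1 kcal/mol. 46 steps of the class are counted: their median correction is -2.1 kcal/mol, and four of five run from -3.1 kcal/mol to -1.1 kcal/mol; this step's correction lies at the upper end of that range. To estimate a further step of this class, take 2.1 kcal/mol off its electronic barrier and expect to be within 1.0 kcal/mol, as for at least four in five counted steps. Tried on this step: 25.2 kcal/mol with 2.1 kcal/mol taken off comes to 23.1 kcal/mol; the calculation gives 24.1 kcal/mol: 1.0 kcal/mol off, inside the margin.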